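The molecule carries three rings, a piperidine in the middle and a phenyl ring at the far end of each of its two arms, and these rings share no atom and are joined only through open chains: `c1ccc(CC[CH2:5][C@@H:1]2[CH2:7][CH2:8][CH2:4][C@H:3]([CH2:6]CCc3ccccc3)[N:9]2[CH3:2])cc1`.

The piperidine closes through the bonds N9-C1, C1-C7, C7-C8, C8-C4, C4-C3 and C3-N9. The methyl group C2 sits on the ring nitrogen N9. The carbons on either side of N9 each bear an arm: C1 carries C5, C3 carries C6, and each of these atoms opens a chain of three methylene groups that ends at a phenyl ring. Both C1 and C3 are stereocentres, whereas C7, C8 and C4 carry only hydrogen.

The step is a piperidine ring leaving its chair. No bond forms or breaks in this step, and start and end are drawn alike. The atoms that move are those of the ring itself, C1-C7-C8-C4-C3-N9, with the methyl group and the arms carried along on them.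

The drawing fixes connections and configuration, and it leaves the shape open. How do the methyl group and the two arms stand in the starting chair? What form does the ring reach? Does the geometry at the nitrogen change as the ring folds, and how far does the puckering travel? What does the climb cost, and how much of it remains at the end?

The shapes come first, taken in order along the path. The chair is the one in which C5 on C1 is equatorial, C6 on C3 is equatorial and C2 on N9 is axial. The ring starts as a chair and ends as a boat-like form. The opposite chair lies beyond this step and was left out. The angle sum at N9 moves from about 335° through 337° at the top of the barrier to about 340°. The ring's puckering amplitude reads 0.59 Å at the top of the barrier, against 0.57 Å in the chair and 0.68 Å in the boat-like form.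

The energies follow from here. Energies are electronic, for the gas phase, and a barrier counts from the starting minimum; a free energy is named as such. The neural network potential OrbMol v2 was trained to reproduce ωB97M-V/def2-TZVPD; only one starting conformer was followed. The step takes a climb of 8.1 kcal/mol in electronic energy to the saddle point, or 8.0 kcal/mol as a free energy of activation (298 K, low modes after Grimme). The end lies 7.8 kcal/mol above the start in electronic energy. In free energy the end lies at 7.5 kcal/mol against the start. The boat-like form sits behind 0.3 kcal/mol in electronic energy for the reverse step.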